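A: Start with the anion as drawn, `CC(=O)c1ccc([CH2:9][C:6](=[O:8])[N-:2][Br:1])cc1`. Br1 sits on N2, N2 on the carbonyl carbon C6, and C6 on the methylene carbon C9, which carries the 4-acetylphenyl group.

B: And the partner in the pair?

A: The partner is `COc1ccc([CH2:9][C:6](=[O:8])[N-:2][Br:1])cc1`, the same anion with 4-methoxyphenyl on C9. The group that varies stands on C9, itself a reacting atom, and the acetyl or methoxy unit sits at the para position of that ring.

B: What has to happen to these atoms?

A: The step as drawn is `CC(=O)c1ccc([CH2:9][C:6](=[O:8])[N-:2][Br:1])cc1>>CC(=O)c1ccc([CH2:9][N:2]=[C:6]=[O:8])cc1.[Br-:1]`. C9-N2 forms. C9-C6 breaks and N2-Br1 breaks, with bromide leaving. C6-N2 rises to a double bond, and an isocyanate results.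

B: What would one expect from the structures alone?

A: The forecaster pictured C9 partly detached from C6 and partly attached to N2 with a fraction of positive charge on it. It reasoned that anything stabilising that charge would lower the barrier. A methoxy group at the para position was expected to donate density through the ring toward C9. The acetyl group was expected to withdraw density and leave C9 less able to bear the charge. The forecaster also reasoned that the acetyl group would stabilise the reactant anion, and that this would widen the gap. It argued that the substituent should act at one remove, and it concluded that the methoxy member would have the lower barrier. It guessed a figure for the gap as well.

B: Now the energies.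

A: What follows is electronic energy at ωB97M-V/def2-TZVP on geometries from B3LYP-D3(BJ)/ma-def2-SVP (with p functions on hydrogen) in a conductor-like polarizable continuum model of water wherever nothing else is named, with each barrier counted from the reactant at its lowest located minimum; the geometries were optimised in that medium too. On the direction of the effect, the blind forecast that the 4-methoxyphenyl member would have the lower barrier holds: the barrier in electronic energy above the reactant at its lowest located minimum at ωB97M-V/def2-TZVP//B3LYP-D3(BJ)/ma-def2-SVP (with p functions on hydrogen) in a conductor-like polarizable continuum model of water for the 4-acetylphenyl member, 19.8 kcal/mol, is higher than that for the 4-methoxyphenyl member, 18.7 kcal/mol. The blind forecast of 1.5 kcal/mol for the gap by which the 4-methoxyphenyl member would lie below the other, both barriers taken in electronic energy above the reactant at its lowest located minimum at ωB97M-V/def2-TZVP//B3LYP-D3(BJ)/ma-def2-SVP (with p functions on hydrogen) in a conductor-like polarizable continuum model of water, came out 0.4 kcal/mol too large, which counts as a hit.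

B: Set the two members side by side for me.

A: In the calculation, the barrier in electronic energy above the reactant at its lowest located minimum at ωB97M-V/def2-TZVP//B3LYP-D3(BJ)/ma-def2-SVP (with p functions on hydrogen) in a conductor-like polarizable continuum model of water of the 4-acetylphenyl member lies 1.1 kcal/mol above that of the 4-methoxyphenyl member.

B: The group stands on C9. What do the two bonds at that atom do at the saddle point?

A: By bond order is meant the Wiberg bond order in the IAO basis, by charge the IAO charge, at B3LYP-D3(BJ)/ma-def2-SVP (with p functions on hydrogen). At the transition state of the 4-methoxyphenyl member, C9-C6 is further along than C9-N2.

B: And the bond to bromine, in the methoxy member?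

A: For that bond, N2-Br1 is further along than C9-N2 at the transition state of the 4-methoxyphenyl member, and at the transition state of the 4-methoxyphenyl member, N2-Br1 is further along than C9-C6.

B: The acetyl member?

A: Here at the transition state of the 4-acetylphenyl member, C9-N2 is less advanced than N2-Br1. Likewise, N2-Br1 is further along than C9-C6 at the transition state of the 4-acetylphenyl member.

B: Where on the path do the two saddle points stand?

A: The transition state is central in both members.

B: What of the shares of bond change and the charges on the reacting atoms?

A: Across the pair, the two members are about the same in the share of its change in bond order that C9-N2 has made, the share of its change in bond order that C9-C6 has made, the share of its change in bond order that N2-Br1 has made, the charge on C9, the charge on C6, the charge on N2 and the charge on Br1, all at the transition state.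

B: Where does the step end?

A: At the isocyanate and bromide, and the reaction energy in electronic energy between the separate, relaxed molecules of the two sides at ωB97M-V/def2-TZVP//B3LYP-D3(BJ)/ma-def2-SVP (with p functions on hydrogen) in a conductor-like polarizable continuum model of water for the 4-acetylphenyl member, -34.5 kcal/mol, is higher than that for the 4-methoxyphenyl member, -36.1 kcal/mol.

B: And with the method that gave the geometries?

A: There the barrier in electronic energy above the reactant at its lowest located minimum at B3LYP-D3(BJ)/ma-def2-SVP (with p functions on hydrogen) in a conductor-like polarizable continuum model of water for the 4-acetylphenyl member, 15.5 kcal/mol, is higher than that for the 4-methoxyphenyl member, 13.5 kcal/mol.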